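In the five-membered ring of `C[C@H:2]1[CH:7]=[C:3](c2cccc(Cl)c2)[CH2:5][S:8]1(=O)=O`, the sulfur S8 carries two oxygens and is bonded to two carbons. One of them, C2, bears a methyl group and one hydrogen and is the stereocentre of the molecule. The other, C5, is a methylene carbon with two hydrogens. Next to C5 stands C3, which bears a phenyl group with a chlorine at its meta position; next to C2 stands C7, which bears one hydrogen. C7 and C3 share the double bond of the ring, so the carbons run C2, C7, C3, C5 from one side of the sulfur to the other. The products as drawn are `C/[CH:2]=[CH:7]/[C:3](c1cccc(Cl)c1)=[CH2:5]` and `O=[S:8]=O`. Between them they keep every heavy atom of the reactant: the sulfur leaves with its two oxygens as sulfur dioxide, and the four ring carbons stay in one chain. Two bonds break, C2-S8 and C5-S8, so the ring opens on both sides of S8. In the diene, C2-C7 rises to a double bond, C3-C5 rises to a double bond, and C7-C3 drops to a single bond. C2 is then an alkene carbon and a stereocentre no longer, and the methyl group and C3 stand on opposite sides of the new double bond as drawn. C5 ends up as the methylene end of the diene. How high is the barrier to this loss of sulfur dioxide?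

Energies are electronic, at B3LYP-D3(BJ)/def2-SVP; the barrier is counted from the minimum at the reactant end of the path; each number in a solvent rests on single points at the gas-phase geometries and is set against the gas phase; 0.5 kcal/mol or less counts as about the same. At the reactant end of the path stands the closed ring, with S8 bonded to both C2 and C5. For this extrusion the calculation finds a barrier of 19.7 kcal/mol in the gas phase. The path runs from the closed ring to the open diene and sulfur dioxide. In the conductor-like model acetonitrile raises the barrier by 0.6 kcal/mol and toluene raises it by 0.4 kcal/mol: the second counts as about the same as in the gas phase. The two oxygens stay bonded to S8 from reactant to product. In SMD acetonitrile raises the barrier by 0.7 kcal/mol and toluene raises it by 0.3 kcal/mol: the second counts as about the same as in the gas phase. Which of the two continuum models is used, the conductor-like one or SMD, moves the barrier by no more than 0.5 kcal/mol for either solvent. The methyl group stays on C2 and the aryl group on C3 in reactant and product alike. Charges are IAO charges. The labelled atoms are the four ring carbons C2, C7, C3 and C5 and the sulfur S8, and at them C2-S8 and C5-S8 break, C2-C7 rises to a double bond, C3-C5 rises to a double bond and C7-C3 drops to a single bond. Signs aside, the labelled atoms bear 0.60 e less charge at the transition state than at the reactant end of the path. Take 100 steps computed alike whose labelled atoms bear over 0.10 e less charge, signs aside, at the transition state: acetonitrile in the conductor-like model lowers the barrier in 31 of them, leaves it about the same in 35 and raises it in 34; this step is among the 34 with the higher barrier; in SMD acetonitrile raises this step's barrier. On the same geometries the more reliable ωB97M-V/def2-TZVP gives this step a gas-phase barrier of 32.4 kcal/mol.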